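I start from the drawing. `C/[C:9](=[N:7]\C1CC1)[N-:3][N+:5]#[C:8]c1ccccc1F>>C[c:9]1[n:7](C2CC2)[c:8](-c2ccccc2F)[n:5][n:3]1`

One new bond has to be made: C8-N7 forms. No atom leaves, and I find no bond that has to break. The drawing changes around the new bond as well. N3-C9 is single in the reactant and gains double-bond character. C9-N7 is double in the reactant and drops to a single bond. C8-N5 is triple in the reactant and drops to a double bond.

Now the reactant itself. N3 carries the negative charge and N5 the positive one. C9 bears the methyl group, N7 the cyclopropyl ring and C8 the fluorophenyl ring. The chain runs C8, N5, N3, C9, N7, so C8 and N7 are its two ends. The product holds a five-membered ring.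

The step drawn here, read from left to right, is a ring closure of an N-imidoyl nitrile imine to a 4H-1,2,4-triazole.

What number do I call the barrier? How does it move when I change the kind of energy? How does it move when I change the level? Where does the step end?

I need a convention before I write any energy. Energies are given in electronic energy at ωB97M-V/def2-TZVP//B3LYP-D3(BJ)/def2-SVP in the gas phase and a barrier is counted from the reactant at its lowest located minimum, unless something else is named. For the closure at C8-N7, the calculation gives a barrier of 4.4 kcal/mol at ωB97M-V/def2-TZVP//B3LYP-D3(BJ)/def2-SVP in the gas phase, in electronic energy, above the reactant at its lowest located minimum.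

That is my starting value. I now go through the kinds of energy, one at a time.

Zero-point energy is the vibrational energy that a molecule holds even in its lowest state. With that term included, the step has a barrier of 4.1 kcal/mol at ωB97M-V/def2-TZVP//B3LYP-D3(BJ)/def2-SVP in the gas phase, in electronic energy with zero-point energy, above the reactant at its lowest located minimum. The barrier, counted from the reactant at its lowest located minimum, moves by 0.3 kcal/mol when electronic energy with zero-point energy takes the place of electronic energy at B3LYP-D3(BJ)/def2-SVP in the gas phase: the two values count as about the same.

Next I write down a barrier of 3.5 kcal/mol at ωB97M-V/def2-TZVP//B3LYP-D3(BJ)/def2-SVP in the gas phase, in enthalpy, above the reactant at its lowest located minimum. The barrier, counted from the reactant at its lowest located minimum, moves by 0.9 kcal/mol when enthalpy takes the place of electronic energy at B3LYP-D3(BJ)/def2-SVP in the gas phase: the two values count as about the same.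

Then free energy, harmonic to begin with. The calculation puts the step at a barrier of 5.6 kcal/mol at ωB97M-V/def2-TZVP//B3LYP-D3(BJ)/def2-SVP in the gas phase, in free energy (harmonic, 1 atm), above the reactant at its lowest located minimum. The barrier, counted from the reactant at its lowest located minimum, rises by 1.2 kcal/mol when free energy (harmonic, 1 atm) takes the place of electronic energy at B3LYP-D3(BJ)/def2-SVP in the gas phase.

The low modes get their separate treatment now, and I note a barrier of 4.9 kcal/mol at ωB97M-V/def2-TZVP//B3LYP-D3(BJ)/def2-SVP in the gas phase, in free energy (low modes after Grimme, 1 atm), above the reactant at its lowest located minimum. The barrier, counted from the reactant at its lowest located minimum, moves by 0.5 kcal/mol when free energy (low modes after Grimme, 1 atm) takes the place of electronic energy at B3LYP-D3(BJ)/def2-SVP in the gas phase: the two values count as about the same.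

The last switch is the standard state. In the harmonic treatment I note a barrier of 5.6 kcal/mol at ωB97M-V/def2-TZVP//B3LYP-D3(BJ)/def2-SVP in the gas phase, in free energy (harmonic, 1 M), above the reactant at its lowest located minimum. The barrier, counted from the reactant at its lowest located minimum, rises by 1.2 kcal/mol when free energy (harmonic, 1 M) takes the place of electronic energy at B3LYP-D3(BJ)/def2-SVP in the gas phase. With the low modes treated separately, I note a barrier of 4.9 kcal/mol at ωB97M-V/def2-TZVP//B3LYP-D3(BJ)/def2-SVP in the gas phase, in free energy (low modes after Grimme, 1 M), above the reactant at its lowest located minimum. The barrier, counted from the reactant at its lowest located minimum, moves by 0.5 kcal/mol when free energy (low modes after Grimme, 1 M) takes the place of electronic energy at B3LYP-D3(BJ)/def2-SVP in the gas phase: the two values count as about the same.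

Now I hold the geometries still and change the level. With the saddle point and the minima on both sides kept as optimised at B3LYP-D3(BJ)/def2-SVP, the barrier in electronic energy above the reactant at its lowest located minimum in the gas phase comes to 5.5 kcal/mol at B3LYP-D3(BJ)/def2-SVP, 6.1 kcal/mol at M06-2X/6-31G(d), 7.2 kcal/mol at M06-2X/def2-TZVP, 5.5 kcal/mol at PBE0-D3(BJ)/def2-TZVP and 4.4 kcal/mol at ωB97M-V/def2-TZVP.

I take the shifts one at a time. In electronic energy in the gas phase, the change from B3LYP-D3(BJ)/def2-SVP to M06-2X/6-31G(d)//B3LYP-D3(BJ)/def2-SVP moves the barrier, counted from the reactant at its lowest located minimum, by 0.6 kcal/mol: the two values count as about the same. Next, in electronic energy in the gas phase, the change from B3LYP-D3(BJ)/def2-SVP to M06-2X/def2-TZVP//B3LYP-D3(BJ)/def2-SVP raises the barrier, counted from the reactant at its lowest located minimum, by 1.7 kcal/mol. And finally, in electronic energy in the gas phase, the change from B3LYP-D3(BJ)/def2-SVP to PBE0-D3(BJ)/def2-TZVP//B3LYP-D3(BJ)/def2-SVP moves the barrier, counted from the reactant at its lowest located minimum, by 0.0 kcal/mol: the two values count as about the same.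

That leaves the end of the path, the ring itself.

The step has a reaction energy of -54.4 kcal/mol at B3LYP-D3(BJ)/def2-SVP in the gas phase, in electronic energy, between the minima at the two ends of the path.

The closure has a reaction energy of -64.0 kcal/mol at ωB97M-V/def2-TZVP//B3LYP-D3(BJ)/def2-SVP in the gas phase, in electronic energy, between the minima at the two ends of the path.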